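`CC(C)[C:5]1=[C:7](Cl)[C@H:1]2CC[C@@H:2]1[C:4]2=[O:8]`

A chlorine atom stands on C7 and an isopropyl group on C5, and these two carbons share the one carbon-carbon double bond of the ketone. Next to them, C1 is joined to C7 and C2 to C5. Each of these two carbons carries one hydrogen, and each is bonded to the carbonyl carbon C4, which bears O8. The reaction as drawn is `CC(C)[C:5]1=[C:7](Cl)[C@H:1]2CC[C@@H:2]1[C:4]2=[O:8]>>CC(C)[C:5]1=[CH:2]CC[CH:1]=[C:7]1Cl.[C-:4]#[O+:8]`. The step drawn here, read from left to right, is a cheletropic loss of carbon monoxide from a cyclic ketone to a diene.

The ketone holds a six-membered carbon ring with a one-atom bridge across it. Two methylene groups make up the remaining link from C1 to C2, and none of their bonds changes. The drawn step has one reactant and two products, with no other reagent. Two bonds break, C1-C4 and C2-C4, and the bridge comes away whole as carbon monoxide, with C4 still joined to O8. That small molecule is drawn with a triple bond, a formal negative charge on C4 and a formal positive charge on O8. In the remaining ring, C1-C7 rises to a double bond and C5-C2 rises to a double bond, while C7-C5 drops to a single bond. The organic product has lost its bridge and is a single six-membered ring with two double bonds; C7 bears the chlorine, C5 bears the isopropyl group, and C1 and C2 each bear one hydrogen.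

On geometries from B3LYP-D3(BJ)/def2-SVP throughout: electronic energies in the gas phase, with barriers from the reactant at its lowest located minimum. This step's barrier is 36.5 kcal/mol at M06-2X/def2-TZVP and 39.2 kcal/mol at ωB97M-V/def2-TZVP: it moves by +2.7 kcal/mol. The class's own record, 378 steps computed alike: a median move of +2.4 kcal/mol, eight of ten from +2.0 kcal/mol to +2.7 kcal/mol: this step lies at the upper edge of that span. A next step of this class computed alike: its barrier at M06-2X/def2-TZVP plus the class's median, give or take 0.4 kcal/mol, is what to expect at ωB97M-V/def2-TZVP: it held in eight of ten or more of these steps. Tried on this step: 38.9 kcal/mol expected, 39.2 kcal/mol found at ωB97M-V/def2-TZVP: off by 0.3 kcal/mol, inside the allowance.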